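Question: how high is the barrier for the ring closure between `[CH2:7]=[NH+:9][CH2-:6]` and `[CH2:4]=[C:3](N)N`, and how does the number move when the level of theory changes?

At the saddle point the reacting atoms C3, C4, C7, N9 and C6 form a ring of five atoms. The labelled reaction is `[CH2:7]=[NH+:9][CH2-:6].N[C:3](N)=[CH2:4]>>N[C:3]1(N)[CH2:4][CH2:7][NH:9][CH2:6]1`. In `[CH2:7]=[NH+:9][CH2-:6]` the nitrogen N9 carries a formal positive charge and stands between two methylene ends; C7 is drawn with a double bond to N9, and C6 carries the formal negative charge. In `N[C:3](N)=[CH2:4]` the carbon C3 bears two amino groups and is doubly bonded to the methylene carbon C4. Two bonds are needed to reach `N[C:3]1(N)[CH2:4][CH2:7][NH:9][CH2:6]1`. C3-C6 forms, and C4-C7 forms. C3-C4 drops to a single bond, and C7-N9 drops to a single bond. In the product both formal charges are gone, and C3 still holds its two amino groups.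

The structures say which bonds change; they give no height for the climb. How high does the saddle point stand above the two free molecules? For the energies a convention is needed: what follows is electronic energy at B3LYP-D3(BJ)/def2-SVP in the gas phase wherever nothing else is named, with each barrier counted from the separated molecules. For the approach of C6 to C3 and of C7 to C4 the calculation gives a 9.2 kcal/mol barrier in electronic energy above the separated molecules at B3LYP-D3(BJ)/def2-SVP in the gas phase.

What do the other two levels give, each as a single point on the same set of optimised structures? For this saddle point the calculation gives an 11.1 kcal/mol barrier in electronic energy above the separated molecules at M06-2X/def2-TZVP//B3LYP-D3(BJ)/def2-SVP in the gas phase. As for the shift, set against B3LYP-D3(BJ)/def2-SVP, M06-2X/def2-TZVP//B3LYP-D3(BJ)/def2-SVP raises the barrier, counted from the separated molecules, by 1.9 kcal/mol, both in electronic energy in the gas phase. Next, the calculation gives an 11.1 kcal/mol barrier in electronic energy above the separated molecules at ωB97M-V/def2-TZVP//B3LYP-D3(BJ)/def2-SVP in the gas phase. Here, set against B3LYP-D3(BJ)/def2-SVP, ωB97M-V/def2-TZVP//B3LYP-D3(BJ)/def2-SVP raises the barrier, counted from the separated molecules, by 1.9 kcal/mol, both in electronic energy in the gas phase.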